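In the step `N(C[C@@H]1[C@@H](O)[C@](CNC(c2ccccc2)=O)(CO1)[OH:4])C(c1c(nccc1)Cl)=O.[C:9]([n+:1]1cn(cc1)C)(=O)C.[O-:7]C(C(C)C)=O>>[O:4]([C:9](=O)C)[C@@]1(CNC(=O)c2ccccc2)CO[C@H](CNC(c2c(nccc2)Cl)=O)[C@H]1O.CC(C(=O)[OH:7])C.c1n(c[n:1]c1)C`, how large is the barrier, and how long are the changing bonds at the saddle point?

The forecaster's first thought on seeing the structures was that O4 should attack C9, that O7 should take up H4, and that the neutral methylimidazole should leave through loss of C9-N1. The change drawn is an acyl transfer from an acyl imidazolium ion to an alcohol, with a carboxylate taking the proton. The forecaster had the structures, the bonds that change, the method and what was asked, but no number. The forecaster pictured a single concerted event with a tetrahedral-like saddle point.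

Let us follow its thinking on the barrier. The forecaster reasoned that the partners should lie as a tightly bound ion pair in the gas phase. The forecaster argued that some of this stabilisation should be lost as charge is neutralised. It also reasoned that the carboxylate would have to reorganise to serve as a base, and that this should raise the barrier. Against that, the acetyl methylimidazolium should be a very strong electrophile with an excellent leaving group. The bare carboxylate should be a strong base in the gas phase. The change from ions to neutral molecules should be strongly downhill, and that should keep the barrier down. The tertiary carbinol centre should add some cost at C9, though the small acetyl group should limit it.

Now its thinking on the lengths. The forecaster expected O4-C9 to be long but well inside bonding range at the transition state. It expected C9 to be pyramidalising, and it expected C9-N1 to stretch as the tetrahedral arrangement developed. The forecaster reasoned that so good a leaving group should make this stretch noticeable, and that the bond should remain unbroken at the saddle point.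

Let us take the calculation one question at a time. A neural network potential named OrbMol v2 provided the energies and structures. The potential was fitted to ωB97M-V/def2-TZVPD. A small network trained on like steps at the potential's target DFT level corrected the electronic energies. The zero is the path's first minimum, with gas-phase electronic energy; in that minimum the molecules form a single complex. The climb comes out as a barrier of 12.3 kcal/mol. The blind guess of 13.0 kcal/mol for the barrier proved 0.7 kcal/mol too high. The step as a whole has a reaction energy of -9.4 kcal/mol from the first minimum to the last, with the products still together as one complex. A single conformer and arrangement of the partners was followed, and a lower one may exist.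

Turn now to the bond between O4 and C9. The optimised saddle point shows an O4-C9 distance of 1.85 Å. The guess of 1.80 Å for O4-C9 ended up 0.05 Å too short. The acetylated product shows O4-C9 of length 1.36 Å at the product end.

The hydroxyl proton H4 is bonded to O4 in the reactants and to O7 in the products. Around O4 the computation yields O4-H4 of length 0.99 Å at the reactant end and O4-H4 at 1.23 Å at the transition state. Around O7 the structures show H4-O7 of length 1.19 Å at the transition state and H4-O7 at 0.98 Å in the path's last minimum.

Lengths are one measure, and bond orders are another. GFN2-xTB yielded the bond orders, of Wiberg's kind. The heavy atoms around C9 show O4-C9 with a bond order of 0.41 in the transition structure and C9-N1 with a bond order of 0.83. For the proton, the numbers come to O4-H4 with a bond order of 0.36 and H4-O7 with a bond order of 0.46.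

Then comes the bond to the leaving ring. The calculation returns a C9-N1 distance of 1.45 Å at the reactant end of the path and C9-N1 at 1.51 Å at the saddle. The guess of 1.60 Å for C9-N1 came out 0.09 Å too long. Zero-point energy is not part of the electronic energies, and a hydrogen moves in this step. A hydrogen bond that is not drawn joins a hydroxyl hydrogen that stays on its atom to a carbonyl oxygen (one bond from C9) at all three points. Not drawn is a hydrogen bond at all three points, from a hydrogen on nitrogen that stays on its atom to O7. At the end of this path the imidazole has left the carbon; a shallow tetrahedral adduct on the way is not ruled out at the reference level.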